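Which bonds have to be made and broken in `O=[CH:4][CH2:1]O.C=[C:8]=[CH:5]C>>C=[C:8]([CH:5](C)[CH:4]=O)[CH2:1]O`? C1-C8 forms and C4-C5 forms. C1-C4 breaks. C5-C8 drops to a single bond. The steps of its class are taken from two public data sets and computed anew: those in which the same pattern of bonds between the same elements forms, breaks and changes in order.

What is the first molecule? `O=[CH:4][CH2:1]O` is glycolaldehyde, a chain of two carbons. C4 is its aldehyde carbon, with one hydrogen and a double bond to oxygen. C1 is a methylene carbon that carries a hydroxyl group, and the single bond C1-C4 joins the two carbons.

What is the second? `C=[C:8]=[CH:5]C` is buta-1,2-diene, an allene. C8 is the middle carbon of the allene unit, with one double bond to a terminal methylene carbon and another to C5. C5 carries one hydrogen and a methyl group.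

Which groups at the reacting atoms stay in place? C1 keeps its hydroxyl group and both hydrogens. C4 keeps its hydrogen and its double bond to oxygen. C5 keeps its hydrogen and its methyl group. The double bond from C8 to the terminal methylene carbon stands on both sides of the arrow.

What shape do the reacting atoms take at the saddle point? C1, C4, C5 and C8 form a ring of four atoms there. Its sides are the two bonds that form, the bond that breaks, and the bond between C5 and C8.

What is new in the product? C8 now bears a hydroxymethyl group beside its methylene end, and C5 now bears the aldehyde group.

Counted from the separated molecules: electronic energies, gas phase, geometries from B3LYP-D3(BJ)/def2-SVP throughout. 72.2 kcal/mol at B3LYP/def2-SVP, 66.2 kcal/mol at B3LYP-D3(BJ)/def2-SVP: this step's barrier moves by -6.0 kcal/mol between the two. For that change the class's median is -7.1 kcal/mol over 189 steps computed alike; eight of ten lie between -8.6 kcal/mol and -5.6 kcal/mol; this step lies inside that span. Add the class's median to a barrier at B3LYP/def2-SVP: in eight of ten or more of these steps the sum lay within 1.5 kcal/mol of the barrier at B3LYP-D3(BJ)/def2-SVP; on a next step of the class allow for as much. On this step itself 72.2 kcal/mol with the median added gives 65.1 kcal/mol, 1.1 kcal/mol from the 66.2 kcal/mol at B3LYP-D3(BJ)/def2-SVP: within that allowance; with nothing added the two barriers lie 6.0 kcal/mol apart; this step is itself among the 189 steps counted.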